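In `C[C@@:8]12C[C@H](C(=O)C(F)(F)F)[C@@H:5]([CH:1]=[N:9]1)[N:2]=[N:7]2>>C[C:8]1=[N:9][CH:1]=[CH:5][C@@H](C(=O)C(F)(F)F)C1.[N:2]#[N:7]`, the reactant carries a methyl group on C8 and a hydrogen on C5, and these two carbons are its bridgeheads. The step drawn here, read from left to right, is a retro-Diels-Alder loss of dinitrogen from the bicyclic adduct of an azine and an alkene. Three bridges of two atoms each join C8 and C5. One bridge is the azo unit, with N7 bonded to C8, N2 bonded to C5, and a double bond between the two nitrogens. Another is the imine unit, with N9 bonded to C8, C1 bonded to C5, and a double bond between C1 and N9; C1 bears one hydrogen. The remaining bridge consists of a methylene group on C8 and a methine carbon on C5, and this methine carbon bears a trifluoroacetyl group, a ketone whose carbonyl carbon carries the trifluoromethyl group. C8 thus bears two nitrogens, N7 and N9, and C5 bears one, N2. Two bonds break in the step: C8-N7 and N2-C5. N2 and N7 leave as dinitrogen, joined by a triple bond. In the six-membered ring of the organic product, C8-N9 rises to a double bond, C5-C1 rises to a double bond, and C1-N9 drops to a single bond. Both barriers are electronic energies in the gas phase, counted from the reactant at its lowest located minimum, on geometries from B3LYP-D3(BJ)/def2-SVP. 6.7 kcal/mol at B3LYP-D3(BJ)/def2-SVP, 10.1 kcal/mol at ωB97M-V/def2-TZVP: this step's barrier moves by +3.4 kcal/mol between the two. Eight of ten of the 376 steps of its class computed alike show a move between +2.8 kcal/mol and +3.8 kcal/mol, with a median of +3.3 kcal/mol: this step lies inside that span. To estimate the barrier at ωB97M-V/def2-TZVP of a next step computed alike, take its barrier at B3LYP-D3(BJ)/def2-SVP, add the median of the class and keep 0.5 kcal/mol as allowance; eight of ten or more of the counted steps lay inside. This step's own barriers, 6.7 kcal/mol at B3LYP-D3(BJ)/def2-SVP and 10.1 kcal/mol at ωB97M-V/def2-TZVP, differ by 3.4 kcal/mol; once the median is added the distance is 0.1 kcal/mol (the sum: 10.0 kcal/mol): within the allowance. This step is itself among the 376 steps counted.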